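Here is the reaction I am looking at, `Clc1cccc([C:7]#[N+:3][O-:4])c1.C[C:6](C)=[CH2:9]>>C[C:6]1(C)[C:7](c2cccc(Cl)c2)=[N:3][O:4][CH2:9]1`: which bonds change, and how high is the barrier?

Start with the ring in which the bonds change: at the saddle point the reacting atoms form a ring of five atoms, running C7, N3, O4, C9, C6 and back to C7. Three of those atoms come from one partner, `[O-:4][N+:3]#[C:7]c1cccc(Cl)c1`. There C7 carries the aryl ring, whose chlorine stands meta to C7, and C7 is triple-bonded to N3. N3 bears a formal plus charge, and O4, bonded to N3, bears a formal minus charge. The other two atoms come from `[CH2:9]=[C:6](C)C`, where C6 holds two methyl groups and a double bond to C9, the methylene end.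

Now lay the two pieces of the ring side by side. One is a chain of three atoms with C7 at one end and O4 at the other. The other is a pair of doubly bonded carbons. The product `C[C:6]1(C)[CH2:9][O:4][N:3]=[C:7]1c1cccc(Cl)c1` tells which end meets which: C7 is bonded to C6, and O4 is bonded to C9. So two bonds form, C7-C6 and O4-C9.

Follow each atom into the product. C6 keeps its two methyl groups and now has four carbon neighbours: those two methyls, C7 and C9. C9 stands between C6 and O4. C7 keeps the aryl ring and is doubly bonded to N3, and N3 stays bonded to O4. The formal charges of the reactant are gone from the drawing. Nothing leaves: every atom of both partners stands in the product, and no hydrogen changes place.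

That leaves the height of the barrier.

No structure was relaxed in a solvent: each number there rests on single points at the gas-phase geometries and is set against the gas phase; energies are electronic, at B3LYP-D3(BJ)/def2-SVP, the barrier counted from the complex of the two partners; 0.5 kcal/mol or less counts as about the same.

For this saddle point the calculation arrives at a barrier of 21.2 kcal/mol in the gas phase.

For acetonitrile, the conductor-like model lowers the barrier by 0.1 kcal/mol; SMD leaves it unchanged to the tenth of a kcal/mol: both count as about the same as in the gas phase.

For toluene, the conductor-like model leaves the barrier unchanged to the tenth of a kcal/mol; SMD raises it by 0.4 kcal/mol: both count as about the same as in the gas phase.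

Acetonitrile and toluene leave the barrier about where the other does, 0.1 kcal/mol apart, both in the conductor-like model.

Charges are IAO charges.

As drawn, the labelled atoms are C7, N3 and O4 of the nitrile oxide and C6 and C9 of the alkene, and at them C7-C6 and O4-C9 form, C7-N3 drops to a double bond and C6-C9 drops to a single bond.

The labelled atoms bear 0.30 e less charge, whatever its sign, at the transition state than at the reactant end of the path.

Take 100 steps computed alike whose labelled atoms bear over 0.10 e less charge, signs aside, at the transition state: acetonitrile in the conductor-like model lowers the barrier in 31 of them, leaves it about the same in 35 and raises it in 34; this step is among the 35 with about the same barrier; in SMD acetonitrile leaves this step's barrier about the same.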